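In `C[C:4]#[CH:8].Clc1cccc([S:2][OH:3])c1>>C[C:4](=[CH2:8])[S@:2](c1cccc(Cl)c1)=[O:3]`, the alkyne has a methyl group on C4 and a lone hydrogen on the terminal carbon C8; the sulfenic acid carries a meta-chlorophenyl ring on S2, whose other neighbour is O3, and O3 bears H3. The step drawn here, read from left to right, is a syn addition of a sulfenic acid to an alkyne over five centres, giving the vinyl sulfoxide. The atom H3 changes partner: O3-H3 breaks and C8-H3 forms, so the hydrogen of the acid ends on the terminal carbon. In the same step C4-S2 forms, which places sulfur on the methyl-bearing carbon and leaves the terminal carbon with no bond to sulfur. C8-C4, a triple bond in the alkyne, drops to a double bond, and S2-O3 rises from a single to a double bond. In the product, C4 bears the methyl group, S2 and the double bond to C8, and C8 bears two hydrogens, the former H3 among them. S2 now has three neighbours, the ring carbon, O3 and C4, with its configuration drawn as a defined stereocentre, and O3 is drawn as the sulfoxide oxygen, with no hydrogen. On geometries from B3LYP-D3(BJ)/def2-SVP throughout: electronic energies in the gas phase, with barriers from the separated molecules. From B3LYP-D3(BJ)/def2-SVP to B3LYP-D3(BJ)/def2-TZVP this step's barrier goes from 7.2 kcal/mol to 8.4 kcal/mol: by +1.2 kcal/mol. The median move among 338 steps of its class computed alike is +1.7 kcal/mol; eight of ten of those steps lie between +1.2 kcal/mol and +2.8 kcal/mol: this step lies at the lower edge of that span. The barrier at B3LYP-D3(BJ)/def2-TZVP of a next step computed alike is estimated by its barrier at B3LYP-D3(BJ)/def2-SVP with the class's median added, give or take 1.1 kcal/mol: for eight of ten or more of the counted steps the allowance was enough. Taken as it is, this step's barrier at B3LYP-D3(BJ)/def2-SVP misses the one at B3LYP-D3(BJ)/def2-TZVP by 1.2 kcal/mol; the sum with the median is 8.9 kcal/mol, 0.5 kcal/mol the distance left: within the allowance. This step is itself among the 338 steps counted.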